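How high is the barrier of `Cl[C:4]#[N+:7][O-:6].COC(=O)[C:2](NC(C)=O)=[CH2:3]>>COC(=O)[C@@:2]1(NC(C)=O)[C:4](Cl)=[N:7][O:6][CH2:3]1`, and what does its transition state look like?

Let us begin with what a blind forecaster could see, and what it could not. It had the two structures in front of it, the bonds that change, the level and the medium, and no number of the calculation at all. The step drawn here, read from left to right, is a 1,3-dipolar cycloaddition of a nitrile oxide to an alkene. Partner A is `[O-:6][N+:7]#[C:4]Cl`, which bears C4, O6 and N7, and partner B is `[CH2:3]=[C:2](NC(C)=O)C(=O)OC`, which bears C2 and C3.

Read the drawing with care. In partner A, C4 carries the chlorine and is bound to N7, and N7 is bound to O6. In partner B, C2 carries the ester group and the acetamido group, and C3 is a methylene end. C4 joins C2 and O6 joins C3. Two bonds form, and a five-membered ring closes through C2, C4, N7, O6 and C3. C2-C3 drops to a single bond, and C4-N7 drops from a triple to a double bond.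

From these structures the forecaster worked toward a picture. The forecaster judged the alkene strongly polarized, with C3 as its electron-poor end. The chlorine on C4 was thought to make partner A electron-poor as well. The forecaster concluded that the electronic bias should be modest. The forecaster argued that C4 bonding to the more substituted C2 was the less natural sense of addition. It expected C4-C2 to lag and to be the longer of the two partial bonds at the transition state. O6-C3 should form more readily at the exposed terminus C3. On the height of the barrier, the forecaster reasoned that the lost translational and rotational freedom would add to the free energy. The forecaster thought the new quaternary centre at C2 and the less favourable direction of addition should add further cost. The forecaster pictured a central transition state, with both bonds begun and neither complete.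

Now to the optimised structure, one bond at a time. The saddle point has C4-C2 at 2.30 Å at the transition state. The forecast of 2.32 Å for C4-C2 proved 0.02 Å too long, which counts as a hit. Turning to the oxygen end, the calculation places O6-C3 at 2.20 Å. The forecast of 2.15 Å for O6-C3 proved 0.05 Å too short, which counts as a hit. The ring in the product has C4-C2 at 1.53 Å at the product end of the path and O6-C3 at 1.44 Å.

Lengths alone leave the electrons out of the story, and the next measure needs a convention: the bond orders are of Wiberg's kind, in the IAO basis and the charges are IAO charges, at B3LYP-D3(BJ)/def2-SVP. The two new bonds appear with C4-C2 with a bond order of 0.23 at the transition state and O6-C3 with a bond order of 0.28. In terms of progress, C4-C2 stands at 25% of its change in bond order, and O6-C3 stands at 29% of its change in bond order. The two forming bonds have made 27% of their change in bond order on average. The blind forecast that the transition state would be central does not hold: the saddle point is early. Among the bonds already present in the partners stand C4-N7 with a bond order of 2.04 at the transition state, C2-C3 with a bond order of 1.51 and O6-N7 with a bond order of 1.40. Along the path the bonds change in one stage. O6-C3 and C4-C2 are about equally far along at the transition state, and the calculation assigns a synchronicity of 0.91 at the transition state.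

That leaves the energies, which is where your question began. For these, the level is ωB97M-V/def2-TZVP//B3LYP-D3(BJ)/def2-SVP in the gas phase, the energies are given in free energy (harmonic, 1 atm) and a barrier is counted from the separated molecules, unless something else is named. On the frontier orbitals of the two partners, the gap from the HOMO of partner A to the LUMO of partner B at B3LYP-D3(BJ)/def2-SVP, 5.8 eV, is smaller than the gap from the HOMO of partner B to the LUMO of partner A at B3LYP-D3(BJ)/def2-SVP, 6.1 eV. Each partner has to distort on the way to the saddle point, and the electronic distortion energy of partner A at B3LYP-D3(BJ)/def2-SVP in the gas phase, 17.2 kcal/mol, is larger than that of partner B, 4.4 kcal/mol. Against this stands an electronic interaction energy of -15.0 kcal/mol between the two distorted partners at the transition state at B3LYP-D3(BJ)/def2-SVP in the gas phase. Over the whole step the calculation gives a -34.5 kcal/mol reaction energy at ωB97M-V/def2-TZVP//B3LYP-D3(BJ)/def2-SVP in the gas phase, in free energy (harmonic, 1 atm), between the separate, relaxed molecules of the two sides. One barrier to name here is a 6.7 kcal/mol barrier at B3LYP-D3(BJ)/def2-SVP in the gas phase, in electronic energy, above the separated molecules. The barrier your question asks about comes out as a 25.1 kcal/mol barrier at ωB97M-V/def2-TZVP//B3LYP-D3(BJ)/def2-SVP in the gas phase, in free energy (harmonic, 1 atm), above the separated molecules. The blind forecast of 25.0 kcal/mol for the barrier in free energy (harmonic, 1 atm) above the separated molecules at ωB97M-V/def2-TZVP//B3LYP-D3(BJ)/def2-SVP in the gas phase proved 0.1 kcal/mol too low, which counts as a hit.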